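`C[C:2](C)=[N+:5](CC#N)[B-:4](F)(F)[CH2:6][CH:3]=[CH2:7]>>C[C:2](C)([CH2:7][CH:3]=[CH2:6])[N:5](CC#N)[B:4](F)F`

`C[N+:5]([B-:4](F)(F)[CH2:6][CH:3]=[CH2:7])=[C:2](C)C>>C[N:5]([B:4](F)F)[C:2](C)(C)[CH2:7][CH:3]=[CH2:6]`

Each of the two reactions drawn here, read from left to right, is a transfer of the allyl group from boron to the imine carbon within the adduct of an allylborane with an imine, over a ring of six, giving an aminoborane.

The single change between the two structures is the group on N5: the cyanomethyl member carries a cyanomethyl group there, the methyl member a methyl group. All other atoms of the drawings are common to both. Each reactant is a neutral adduct with two formal charges, positive on N5 and negative on B4, and these two atoms are joined by a single bond. N5 is double-bonded to C2, which carries two methyl groups. B4 holds two fluorine atoms and an allyl group, attached through its methylene carbon C6; C6 is joined to C3, and C3 is double-bonded to the terminal carbon C7. In both members C7-C2 forms and C6-B4 breaks, within the ring of six atoms C2, N5, B4, C6, C3 and C7. In the same step C3-C6 rises to a double bond, while C7-C3 and N5-C2 each drop to a single bond. The changed group thus stands directly on a ring atom, N5, whose neighbours in the ring are C2 and B4, the atoms at which the drawn bonds form and break. In each product C2 carries two methyl groups, N5 and the allyl group through C7, and the neutral N5 carries B4, with its two fluorine atoms, and the cyanomethyl or methyl group.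

The geometries come from B3LYP-D3(BJ)/def2-SVP for both kinds of energy, the harmonic frequencies from the same level; the two barriers have the same kind of zero: the reactant at its lowest located minimum; a gap is called only where it is larger than 1.0 kcal/mol; every barrier below is computed at B3LYP-D3(BJ)/def2-SVP in the gas phase; the free energies are for 298.15 K, each molecule taken as an ideal gas at 1 atm. In electronic energy, the cyanomethyl member has a barrier of 16.9 kcal/mol and the methyl member one of 18.4 kcal/mol; between the two lies a gap of 1.5 kcal/mol, the cyanomethyl member being the lower. In free energy the calculation gives 19.4 kcal/mol for the cyanomethyl member and 20.8 kcal/mol for the methyl member; the cyanomethyl member's is the lower by 1.4 kcal/mol. The cyanomethyl member's barrier moves by +2.5 kcal/mol from electronic energy to free energy, the methyl member's by +2.4 kcal/mol: the gap (the methyl member's barrier less the cyanomethyl member's) goes from +1.5 kcal/mol to +1.4 kcal/mol and so moves by 0.1 kcal/mol. Over 101 counted pairs, made of 97 reactions of this class, the median size of a barrier's move is 1.6 kcal/mol, that of a gap's move 0.3 kcal/mol; 0.7 kcal/mol or less is the move of eight gaps in ten; the order that is called in electronic energy, in 71 pairs, stands in free energy in 64, is turned round in none and is too close to call in 7; the count takes in this pair too. With a further pair of the class in view, the gap in electronic energy carries over to free energy as it is, within 0.7 kcal/mol in eight cases of ten; a single barrier is another matter: its median move, 1.6 kcal/mol, is at least twice the gap's, 0.3 kcal/mol; the 0.7 kcal/mol comes from the spread of the gaps' moves and says nothing of the error of the harmonic treatment. Worked on this pair: a move of 0.1 kcal/mol, within the allowance of 0.7 kcal/mol; the cyanomethyl member has the lower barrier in electronic energy and in free energy alike: the order holds.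

How often such an estimate holds was counted on some computed cases of the class; for further cases it may hold less often.

Each member's transition state is a boat; the chair paths are not compared here.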